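Study notes. Start at the reactant end, every bond still as drawn on the left. The reaction: `Fc1cccc([N:9]=[N+:7]=[N-:1])c1.C[C:6]#[C:3]C(F)(F)F>>C[c:6]1[n:9](-c2cccc(F)c2)[n:7][n:1][c:3]1C(F)(F)F`.

The azide is `Fc1cccc([N:9]=[N+:7]=[N-:1])c1`. Its chain of three nitrogens reads N9, N7, N1: N9 is the one bonded to the fluorine-bearing benzene ring, N7 is the central atom with the formal plus charge, and N1 is the terminal atom with the formal minus charge. The alkyne is `C[C:6]#[C:3]C(F)(F)F`. C6 and C3 are the two ends of the triple bond; C6 carries a methyl group and C3 carries the trifluoromethyl group.

As drawn, from left to right, this step is a 1,3-dipolar cycloaddition of an azide to an alkyne.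

Reading the labels across the arrow, N9-C6 forms and N1-C3 forms, and these are the two new bonds. The right side is `C[c:6]1[c:3](C(F)(F)F)[n:1][n:7][n:9]1-c1cccc(F)c1`, which holds a five-membered ring made of three nitrogens and two carbons. In that ring N9 keeps the aryl group and is bonded to C6, which holds the methyl group; N1 is bonded to C3, which holds the trifluoromethyl group; N7 stands between N9 and N1. C6 and C3 remain bonded to each other, drawn as part of the ring.

So what I need from the calculation is a place on the path, a height and a measure of progress for this one step. Two conventions go down here for later use. Energies are given in electronic energy at B3LYP-D3(BJ)/def2-SVP in the gas phase and a barrier is counted from the complex of the two partners, unless something else is named. The bond orders are of Wiberg's kind, in the IAO basis.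

Where does the transition state lie? The transition state lies at 30% of the stretch of the path in which the bonds change. The atom pairs to look at there are N9 with C6 and N1 with C3: at 30% of the stretch of the path in which the bonds change, the electronic energy at B3LYP-D3(BJ)/def2-SVP in the gas phase is 21.0 kcal/mol above the complex of the two partners, with N9-C6 at 2.27 Å (bond order 0.24), N1-C3 at 2.11 Å (0.31).

How high is the climb to that saddle point? The calculation gives a 21.0 kcal/mol barrier at B3LYP-D3(BJ)/def2-SVP in the gas phase, in electronic energy, above the complex of the two partners. Beside it stands a 24.1 kcal/mol barrier at ωB97M-V/def2-TZVP//B3LYP-D3(BJ)/def2-SVP in the gas phase, in electronic energy, above the complex of the two partners.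

How far have the bond changes come at the transition state? Judged by how far the bond changes have come at the transition state, 22% on average (under 40% early, over 60% late), the transition state is early; the per cent of the stretch says where it lies on the way, which is another measure. The path has a single stage.

Now look at N9-C6 and N1-C3 once more: at 99% of the stretch of the path in which the bonds change, the electronic energy at B3LYP-D3(BJ)/def2-SVP in the gas phase is 41.9 kcal/mol below the complex of the two partners, with N9-C6 at 1.46 Å (bond order 1.16), N1-C3 at 1.39 Å (1.26). The path goes on beyond the point at 99% of that stretch: the energy there is still 21.8 kcal/mol above the minimum at the product end of the path. The whole step comes with a -63.7 kcal/mol reaction energy at B3LYP-D3(BJ)/def2-SVP in the gas phase, in electronic energy, between the minima at the two ends of the path.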